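Read off the labelled reaction `c1coc([C@H:7]2[CH:6]=[CH:1][CH2:4][CH:11]=[CH:8]2)c1>>c1coc(-[c:7]2[cH:6][cH:1][cH:4][cH:11][cH:8]2)c1.[H][H]`, the reacting atoms lie in the six-membered ring of `[CH:1]1=[CH:6][CH:7](c2ccco2)[CH:8]=[CH:11][CH2:4]1`. That ring holds two carbon-carbon double bonds, C6-C1 and C11-C8, and two saturated carbons, C7 and C4, which are separated by two ring atoms along either path around the ring. C7 carries H7 and the furan ring, joined through the furan carbon next to oxygen. C4 carries H4 and a second hydrogen that bears no label, and no other group. Each saturated carbon has a double bond on both sides: C6 and C8 are bonded to C7, and C1 and C11 are bonded to C4. On the right of the arrow stand `[cH:4]1[cH:1][cH:6][c:7](-c2ccco2)[cH:8][cH:11]1`, in which the same six carbons form a benzene ring that still bears the furan ring at C7, and `[H][H]`, dihydrogen. Nothing in the furan ring changes as drawn, and every species is drawn neutral.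

What has to happen follows from that comparison of the two sides. Two bonds to hydrogen break, H7-C7 and C4-H4, and one new bond forms, H7-H4, between hydrogens that start on the two saturated carbons. The unnamed hydrogen stays on C4. Within the ring, C7-C6, C7-C8, C1-C4 and C4-C11 gain double-bond character, while C6-C1 and C11-C8 lose double-bond character, and the ring ends as a benzene ring. How high is the saddle point of this step?

No structure was relaxed in a solvent: each number there rests on single points at the gas-phase geometries and is set against the gas phase; energies are electronic, at B3LYP-D3(BJ)/def2-SVP, the barrier counted from the minimum at the reactant end of the path; 0.5 kcal/mol or less counts as about the same. For the departure of H7 and H4 as dihydrogen, the calculation finds a barrier of 42.8 kcal/mol in the gas phase. Acetonitrile lowers the barrier by 0.3 kcal/mol in the conductor-like model and leaves it unchanged to the tenth of a kcal/mol in SMD: both count as about the same as in the gas phase. Toluene lowers the barrier by 0.2 kcal/mol in the conductor-like model and raises it by 0.2 kcal/mol in SMD: both count as about the same as in the gas phase. Between the two solvents in the conductor-like model the barrier differs by 0.1 kcal/mol, which counts as about the same. The charges are IAO charges. The named atoms are the six ring carbons C1, C4, C6, C7, C8 and C11 with the hydrogens H4 and H7, and the bonds that change at them are H7-C7 and C4-H4, which break, H7-H4, which forms, and the six ring bonds, whose orders change. Signs aside, the named atoms bear 0.33 e less charge at the transition state than at the reactant end of the path. Take 100 steps computed alike whose named atoms bear over 0.10 e less charge, signs aside, at the transition state: acetonitrile in the conductor-like model lowers the barrier in 30 of them, leaves it about the same in 35 and raises it in 35; this step is among the 35 with about the same barrier; in SMD acetonitrile leaves this step's barrier about the same.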